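The groups around the reacting atoms can all be read from the drawing: `Fc1cccc(-c2ccc([C:6]3=[CH:9][C:2](=[O:7])[C:1](=[O:4])[O:5]3)cc2)c1>>Fc1cccc(-c2ccc([C:6]([CH:9]=[C:2]=[O:7])=[O:5])cc2)c1.[C-:1]#[O+:4]`. Take the left side first. The reactant `[O:7]=[C:2]1[CH:9]=[C:6](c2ccc(-c3cccc(F)c3)cc2)[O:5][C:1]1=[O:4]` holds a five-membered ring made of O5, C6, C9, C2 and C1, four carbons and one oxygen. C6 carries the biaryl group: a benzene ring joined at its para position to a second benzene ring, and that second ring has a fluorine meta to the link between the two. C6 is also bonded to the ring oxygen O5 and joined by a double bond to C9. C9 bears one hydrogen and nothing else outside the ring. Next to it stands C2, a ketone carbon with its oxygen O7. C1 is a second carbonyl carbon, with its oxygen O4, and it is bonded to both C2 and O5. The ring thus holds two carbonyl groups side by side, and C1 with O5 makes up an ester group inside the ring.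

Now the right side, which has two products. One is carbon monoxide, `[C-:1]#[O+:4]`, made of C1 and O4. The other is the open chain `[O:7]=[C:2]=[CH:9][C:6](=[O:5])c1ccc(-c2cccc(F)c2)cc1`. In it the biaryl group stands on C6, now a ketone carbon with O5 as its oxygen. C9 still carries its hydrogen, and C2 ends the chain as a ketene carbon, double bonded to both C9 and O7. To leave the ring, C1 has to give up O5 and C2 and keep O4. Two bonds break, and no bond forms to a new partner. What remains of the ring opens into a chain running O5, C6, C9, C2, O7, and the biaryl group stays as drawn.

No structure was relaxed in a solvent: each number there rests on single points at the gas-phase geometries and is set against the gas phase; energies are electronic, at B3LYP-D3(BJ)/def2-SVP, the barrier counted from the minimum at the reactant end of the path; 0.5 kcal/mol or less counts as about the same. This step has a barrier of 28.6 kcal/mol in the gas phase. In the conductor-like model acetonitrile raises the barrier by 3.5 kcal/mol and toluene raises it by 1.9 kcal/mol. In SMD acetonitrile raises the barrier by 4.7 kcal/mol and toluene raises it by 3.0 kcal/mol. The two continuum models part most for acetonitrile: SMD gives a barrier 1.2 kcal/mol higher than the conductor-like model. The charges are IAO charges. The labelled atoms are the ring atoms O5, C6, C9, C2 and C1 with the carbonyl oxygens O4 and O7: O5-C1 and C1-C2 break, O5-C6 and C2-C9 each rise to a double bond, C9-C6 drops to a single bond, and C1-O4 rises to the triple bond of carbon monoxide. At the transition state the labelled atoms bear about as much charge, signs aside, as at the reactant end of the path. Of every 100 steps computed alike whose labelled atoms bear about as much charge, signs aside, at the transition state, acetonitrile in the conductor-like model lowers the barrier in 46, leaves it about the same in 36 and raises it in 18: this step is one of the 18 with the higher barrier; in SMD acetonitrile raises this step's barrier.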